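`C[C:1](=O)[N:7](C)/[C:8](C)=[N:2]/c1ccc(Cl)cc1`

The bonds to be made and broken, C1-N2 and C1-N7 respectively, stand in the labelled reaction `C[C:1](=O)[N:7](C)/[C:8](C)=[N:2]/c1ccc(Cl)cc1>>C[C:1](=O)[N:2](c1ccc(Cl)cc1)/[C:8](C)=[N:7]/C`. As drawn, from left to right, this step is a 1,3-shift of an acyl group between the two nitrogens of an amidine.

The reactant carries its acetyl group on N7. C1 is the carbonyl carbon of that group: it bears a methyl group and a doubly bonded oxygen, and its remaining bond goes to N7. N7 has three single bonds, to C1, to a methyl group and to C8. C8 is the amidine carbon; it bears a methyl group of its own, a single bond to N7 and a double bond to N2. N2 has two neighbours, C8 and a carbon of a phenyl ring that carries chlorine para to the nitrogen. This chlorophenyl ring is the one ring in the molecule, and none of its bonds stands among those that change.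

In this step C1-N7 breaks and C1-N2 forms. C1 keeps its methyl group and its oxygen and exchanges one nitrogen partner for the other. Within the amidine unit, N7-C8 rises to a double bond and C8-N2 drops to a single bond. C8 keeps its methyl group and its two nitrogen neighbours. New in the product is the acetyl group on N2, which now bears three single bonds, to C1, C8 and the chlorophenyl ring, while N7 now bears its methyl group and a double bond to C8. Reactant and product are isomers.

The geometries come from B3LYP-D3(BJ)/def2-SVP; the barriers, electronic energies in the gas phase, count from the reactant at its lowest located minimum. This step's barrier reads 34.5 kcal/mol at M06-2X/def2-TZVP and 32.9 kcal/mol at ωB97M-V/def2-TZVP, a move by -1.6 kcal/mol. The class's own record, 51 steps computed alike: a median move of -1.7 kcal/mol, eight of ten from -2.0 kcal/mol to -1.3 kcal/mol: this step lies inside that span. For a next step of this class computed alike: add the class's median to the barrier at M06-2X/def2-TZVP and allow for 0.4 kcal/mol: in eight of ten or more of these steps the sum lay that near the barrier at ωB97M-V/def2-TZVP. This step's own sum, 32.8 kcal/mol, misses its barrier at ωB97M-V/def2-TZVP by 0.1 kcal/mol: within the allowance; without the median added the miss is 1.6 kcal/mol; this step is one of the 51 steps counted.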